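`C[C:9](/[CH:6]=[C:7](/c1c(F)c(F)c(F)c(F)c1F)[CH:8]=[CH2:2])=[C:5]=O`

A methyl group on C9 and a pentafluorophenyl group on C7 are the two substituents of the open chain in `C[C:9](/[CH:6]=[C:7](/c1c(F)c(F)c(F)c(F)c1F)[CH:8]=[CH2:2])=[C:5]=O>>C[C:9]1=[CH:6][C:7](c2c(F)c(F)c(F)c(F)c2F)=[CH:8][CH2:2][C:5]1=O`. As drawn, from left to right, this step is a six-electron ring closure of a dienylketene to a cyclohexa-2,4-dienone. The reactant is a conjugated chain of six carbon atoms with a ketene at one end and a vinyl group at the other. The ketene unit spans C9, C5 and the oxygen atom: C5 bears only that oxygen and C9, while C9 bears the methyl group and C6. C6 and C8 each carry one hydrogen atom. C7 carries the aryl group and no hydrogen, and the five remaining positions of that aryl ring all hold fluorine. C2 is the methylene end of the vinyl group and carries two hydrogen atoms. The two ends of the chain, C5 and C2, are the atoms that become joined: C5-C2 forms, and it is the one new bond of the step. No bond breaks, and the other five changes are changes of order along the chain. C5-C9 drops to a single bond, C9-C6 rises to a double bond, C6-C7 drops to a single bond, C7-C8 rises to a double bond, and C8-C2 drops to a single bond. The product `C[C:9]1=[CH:6][C:7](c2c(F)c(F)c(F)c(F)c2F)=[CH:8][CH2:2][C:5]1=O` holds a new six-membered ring of carbon atoms. In this ring, C5 is a ketone carbon, and C2, still a methylene group, is bound to C5 and C8. Gas phase, electronic energies, barriers from the minimum at the reactant end of the path; the geometries come from B3LYP-D3(BJ)/def2-SVP. 5.4 kcal/mol at B3LYP-D3(BJ)/def2-SVP, 9.0 kcal/mol at ωB97M-V/def2-TZVP: this step's barrier moves by +3.6 kcal/mol between the two. Among the 44 steps of its class computed alike the median move is +3.8 kcal/mol; between +3.3 kcal/mol and +3.9 kcal/mol lie eight of ten: this step lies inside that span. Add the class's median to a barrier at B3LYP-D3(BJ)/def2-SVP: in eight of ten or more of these steps the sum lay within 0.5 kcal/mol of the barrier at ωB97M-V/def2-TZVP; on a next step of the class allow for as much. For this step too the sum came within the allowance: 9.2 kcal/mol, 0.2 kcal/mol from its barrier at ωB97M-V/def2-TZVP.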